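The methylsulfonyl member: `[CH:9]#[N+:3][CH2-:4].CS(=O)(=O)[C:2](C)=[CH2:7]>>CS(=O)(=O)[C@:2]1(C)[CH2:4][N:3]=[CH:9][CH2:7]1`

The formyl member: `[CH:9]#[N+:3][CH2-:4].C[C:2](C=O)=[CH2:7]>>C[C@:2]1(C=O)[CH2:4][N:3]=[CH:9][CH2:7]1`

The pair shown is made of two reactions of a single class: from left to right as drawn, a 1,3-dipolar cycloaddition of a nitrile ylide to an alkene each time.

Single change between the two: the group on C2, a methylsulfonyl group in the methylsulfonyl member, a formyl group in the formyl member. Left-hand side, each time: two separate molecules. One is the nitrile ylide, a chain with C9 at one end, triple-bonded to N3, and the methylene carbon C4 at the other end, with a formal positive charge on N3 and a formal negative charge on C4. The other is the alkene: C7 is its methylene end, double-bonded to C2, and C2 also bears a methyl group and the changed group. Right-hand side, each time: one neutral molecule with a five-membered ring, running C2, C4, N3, C9, C7 and back to C2. Two bonds form: C9-C7 and C4-C2. C7-C2 drops to a single bond. The triple bond of the ylide is a carbon-nitrogen double bond in the ring, and the formal charges are gone. The changed group sits directly on C2 on both sides: on an alkene carbon on the left, on a ring carbon on the right. C2 is itself an atom whose bonds change, one end of the new C4-C2 bond and one end of C7-C2.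

Structures are not part of the comparison: reactants and products are those of B3LYP-D3(BJ)/def2-SVP, and so are the harmonic frequencies; lower means more negative or less positive, and a lower member is named only where the two differ by more than 1.0 kcal/mol; the four reaction energies are computed at B3LYP-D3(BJ)/def2-SVP for the gas phase; for both members the reaction energy is taken between the separate, relaxed molecules of the two sides, right-hand side less left-hand side; in the free energies the temperature is 298.15 K and each molecule is an ideal gas at 1 atm; a product that is one molecule has less free motion than the two reactants had, and only the free energy counts that loss of entropy.

The methylsulfonyl member has a reaction energy of -74.3 kcal/mol in electronic energy, the formyl member one of -65.7 kcal/mol; the difference comes to 8.6 kcal/mol, and the lower value belongs to the methylsulfonyl member.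

The methylsulfonyl member's reaction energy in free energy amounts to -54.5 kcal/mol, the formyl member's to -46.9 kcal/mol; the difference comes to 7.6 kcal/mol, and the lower value belongs to the methylsulfonyl member.

The difference, the formyl member's reaction energy less the methylsulfonyl member's, is itself a reaction energy: that of a formal exchange, the formyl member's reaction run forwards and the methylsulfonyl member's run backwards.

Between electronic energy and free energy the shifts in reaction energy are +19.8 kcal/mol for the methylsulfonyl member, +18.8 kcal/mol for the formyl member; the difference was +8.6 kcal/mol and becomes +7.6 kcal/mol: a change of 1.0 kcal/mol.

From 176 reactions of this class 149 pairs were formed and counted: the median shift of a reaction energy is 19.3 kcal/mol in size, the median change of a difference 0.6 kcal/mol; eight in ten differences change by 1.0 kcal/mol or less; 115 pairs can be ranked in electronic energy, and in free energy the ranking is unchanged in 103, reversed in none and lost, as too close, in 12; that count includes this pair.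

On a further pair from this class, take the difference in free energy to be its value in electronic energy: within 1.0 kcal/mol of that value eight times out of ten; the lower member stays the lower in 103 of 115 pairs that can be ranked; for a single reaction energy the median shift is 19.3 kcal/mol, two times the difference's 0.6 kcal/mol or more; what is measured is the change of the kind of energy, not the error of the harmonic treatment.

This pair's own difference changes by 1.0 kcal/mol between the two settings, within the rule's 1.0 kcal/mol; the methylsulfonyl member stays the lower member, in electronic energy and in free energy.

How often such an estimate holds was counted on some computed cases of the class; for further cases it may hold less often.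

With the geometries unchanged, a better level, ωB97M-V/def2-TZVP, gives electronic reaction energies of -78.4 kcal/mol for the methylsulfonyl member and -72.7 kcal/mol for the formyl member.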